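What may be claimed before any energy is on the table? Only what is drawn: `O=[C:8]=[CH:4]/[CH:6]=[CH:9]\[CH:3]=[CH:2]\C1CCCC1>>O=[C:8]1[CH:4]=[CH:6][CH:9]=[CH:3][C@H:2]1C1CCCC1`. In the open chain, C2 carries a cyclopentyl group and one hydrogen, and its neighbour C3 carries one hydrogen. At the other end of the chain stands C8, the ketene carbon, double-bonded to oxygen, with C4 next to it. The oxygen stays on C8 on both sides of the arrow, and the cyclopentyl group stays on C2. C8 and C2 end up bonded, so a ring of six atoms closes, with C8, C4, C6, C9, C3 and C2 as its members. As drawn, from left to right, this step is a six-electron ring closure of a dienylketene to a cyclohexa-2,4-dienone.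

What has to change, bond by bond? C8-C2 forms. C8-C4 drops to a single bond, C6-C9 drops to a single bond, and C3-C2 drops to a single bond. C4-C6 rises to a double bond, and C9-C3 rises to a double bond.

The drawing says nothing about cost. A sceptic has to ask two things: how high is the saddle point between these two minima, and how much does that figure depend on the level that evaluates it? The saddle point and the minima on both sides were optimised at B3LYP-D3(BJ)/def2-SVP, and each further level is a single point on those structures. What follows is electronic energy at B3LYP-D3(BJ)/def2-SVP in the gas phase wherever nothing else is named, with each barrier counted from the minimum at the reactant end of the path. For this step the calculation yields a barrier of 5.4 kcal/mol in electronic energy above the minimum at the reactant end of the path at B3LYP-D3(BJ)/def2-SVP in the gas phase. What do the single points make of the same saddle point? The next level assigns a barrier of 5.4 kcal/mol in electronic energy above the minimum at the reactant end of the path at PBE0-D3(BJ)/def2-TZVP//B3LYP-D3(BJ)/def2-SVP in the gas phase. Another level brings a barrier of 8.3 kcal/mol in electronic energy above the minimum at the reactant end of the path at ωB97X-D/def2-SVP//B3LYP-D3(BJ)/def2-SVP in the gas phase. The remaining one, with its own basis set, arrives at a barrier of 9.5 kcal/mol in electronic energy above the minimum at the reactant end of the path at ωB97X-D/def2-TZVP//B3LYP-D3(BJ)/def2-SVP in the gas phase.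

What about the product minimum, set against the reactant minimum? The level of the geometry has a reaction energy in electronic energy between the minima at the two ends of the path at B3LYP-D3(BJ)/def2-SVP in the gas phase that comes to -28.7 kcal/mol. The first single point gives a reaction energy in electronic energy between the minima at the two ends of the path at PBE0-D3(BJ)/def2-TZVP//B3LYP-D3(BJ)/def2-SVP in the gas phase that comes to -30.1 kcal/mol. The second carries a reaction energy in electronic energy between the minima at the two ends of the path at ωB97X-D/def2-SVP//B3LYP-D3(BJ)/def2-SVP in the gas phase that comes to -31.7 kcal/mol. The third ends with a reaction energy in electronic energy between the minima at the two ends of the path at ωB97X-D/def2-TZVP//B3LYP-D3(BJ)/def2-SVP in the gas phase that comes to -28.7 kcal/mol.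

How large is each difference in the barrier, then, counted against the level of the geometry? Going from B3LYP-D3(BJ)/def2-SVP to PBE0-D3(BJ)/def2-TZVP//B3LYP-D3(BJ)/def2-SVP, in electronic energy in the gas phase, moves the barrier, counted from the minimum at the reactant end of the path, by 0.0 kcal/mol, which counts as about the same. For the second single point, going from B3LYP-D3(BJ)/def2-SVP to ωB97X-D/def2-SVP//B3LYP-D3(BJ)/def2-SVP, in electronic energy in the gas phase, raises the barrier, counted from the minimum at the reactant end of the path, by 2.8 kcal/mol. For the third, going from B3LYP-D3(BJ)/def2-SVP to ωB97X-D/def2-TZVP//B3LYP-D3(BJ)/def2-SVP, in electronic energy in the gas phase, raises the barrier, counted from the minimum at the reactant end of the path, by 4.1 kcal/mol.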